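Student: How close can somebody come to the transition state of this hydrogen shift with nothing but the drawn structures?

Let me begin with what the forecaster could see, and what not. It had the reactant `O=CC[C@@H]1[NH:1][CH2:5]1` and the product `O=CC[C@@H]1[NH2+:1][CH-:5]1`, the list of bonds that change, and the level and medium in which the answer would be given. It had no energy, no length and no frequency from the calculation. Everything it said had to come from the drawings.

The drawings say this much. The reactant is a three-membered ring of two carbons and one nitrogen, and a side chain ending in an aldehyde group hangs on the ring carbon that takes no part. The other ring carbon, C5, carries the hydrogen H5. N1 is the ring atom next to C5. In the step C5-H5 breaks and N1-H5 forms. The ring skeleton stays as it is drawn. In the product N1 bears a formal positive charge and C5 a formal negative one, while the reactant is drawn without formal charges. The reacting atoms C5, H5 and N1 make a ring of three atoms at the saddle point.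

From there the forecaster reasoned as follows. It expected the product to be costly, since the negative carbon would have no group nearby to spread its charge. The forecaster judged that the aldehyde group would be too remote from C5 to help. It also expected a shift between two neighbouring atoms to carry a high barrier of its own, because the hydrogen would have to bridge the two atoms at an acute angle while poorly bound to both. The cost of separating the charges should, it thought, come on top of that. So the forecaster expected a barrier somewhat above the energy of the product. From the costly product the forecaster inferred that the transition state would be late. It therefore expected the bond to carbon to be strongly stretched and the bond to nitrogen to be close to its final length.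

Now to the calculation, geometry first. At the start the calculation gives C5-H5 measuring 1.10 Å at the reactant end of the path, and at the other end N1-H5 measuring 1.02 Å at the product end of the path. Between these ends, the path has a single stage. At the saddle point the calculation finds lengths of 1.17 Å for N1-H5 and 1.40 Å for C5-H5 at the transition state, and the structure has a single imaginary frequency of 1148i cm-1.

How far have the two bonds changed there? A word on the quantities used: the charges are IAO charges and the bond orders are of Wiberg's kind, in the IAO basis, at B3LYP-D3(BJ)/def2-SVP. The calculation gives an N1-H5 bond order of 0.53 at the transition state and a C5-H5 bond order of 0.38. Expressed as progress, the two forming and breaking bonds have made 60% of their change in bond order on average. The charges tell how the hydrogen travels. For the carbon the calculation gives -0.17 e on C5 at the reactant end of the path and -0.36 e on C5 at the transition state. For the hydrogen it gives 0.13 e on H5 at the reactant end of the path and 0.26 e on H5 at the transition state.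

Then the energies, and here a convention is needed: energies are given in electronic energy at ωB97M-V/def2-TZVP//B3LYP-D3(BJ)/def2-SVP in the gas phase, unless something else is named, and a barrier is counted from the minimum at the reactant end of the path. For the whole step the calculation gives a reaction energy of 52.0 kcal/mol in electronic energy between the minima at the two ends of the path at ωB97M-V/def2-TZVP//B3LYP-D3(BJ)/def2-SVP in the gas phase. For the climb to the saddle point, on this one geometry the barrier in electronic energy above the minimum at the reactant end of the path in the gas phase comes to 67.3 kcal/mol at B3LYP-D3(BJ)/def2-SVP, 68.6 kcal/mol at M06-2X/def2-TZVP and 66.2 kcal/mol at ωB97M-V/def2-TZVP.

That leaves the guesses, one at a time. On the bond to nitrogen: the blind forecast of 1.22 Å for N1-H5 at the transition state came out 0.05 Å too long, which counts as a hit. On the bond to carbon: the forecast of 1.48 Å for C5-H5 came out 0.08 Å too long, which counts as a hit. On the place of the saddle point along the path: the blind forecast that the transition state would be late does not hold: the saddle point is central. On the height of the climb: the blind forecast of 58.0 kcal/mol for the barrier in electronic energy above the minimum at the reactant end of the path at ωB97M-V/def2-TZVP//B3LYP-D3(BJ)/def2-SVP in the gas phase came out 8.2 kcal/mol too low.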